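Let me look at what I have while nothing has changed. The starting molecule is `C=C=C(C)N(N)C=O`. With labels it reads `C=[C:8]=[C:6](C)[N:1](N)[CH:9]=O`. I read it from left to right. A terminal methylene carbon is double-bonded to C8. C8 is double-bonded to C6. This is an allene, and C8 is its central carbon. C6 carries a methyl group and the nitrogen N1. N1 has three neighbours that are not hydrogen: C6, an amino nitrogen and the formyl carbon C9. C9 carries its oxygen and one hydrogen. There is no ring in the drawing.

An atom keeps its label through the whole chain. Among like atoms of a molecule, which one carries a label on is our convention, no finding. From the first structure to the last, by the labels: C6-C9 and C8-N1 are there at the end and were not at the start; C9-N1 was there at the start and is not at the end; C8-C9 forms and breaks again on the way.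

That leaves me with questions. What does each step do to the formyl group? What molecule stands between the two steps? How high are the two barriers, and where does the last structure lie? I take the steps one by one and finish each.

I begin with the first step. On its bonds: in step 1 C8-C9 forms and C9-N1 breaks. In the reactant C9 is bonded to N1; in the product C9 is bonded to C8. The product is `C=C(C=O)/C(C)=N/N`, with labels `C=[C:8]([CH:9]=O)/[C:6](C)=[N:1]/N`. I read off it what else is different. C6-C8 drops to a single bond. C6-N1 rises to a double bond. C8 keeps its double bond to the methylene carbon and now carries the formyl group. N1 keeps its amino nitrogen. The allene is gone. In its place I see a carbon-carbon double bond, a carbon-oxygen double bond and a carbon-nitrogen double bond. The molecule is an open chain.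

What does the saddle point look like? The reacting atoms C9, N1, C6 and C8 form a ring of four atoms there. How far apart are the atoms of the two changing bonds? The optimised structure has lengths of 1.56 Å for C9-N1 and 2.10 Å for C8-C9 at the saddle point of step 1. For bond orders I need a definition: by bond order is meant the Wiberg bond order in the IAO basis, by charge the IAO charge, at B3LYP-D3(BJ)/def2-SVP on the data set's geometries. With that settled, the computed picture holds a C9-N1 bond order of 0.77 at the saddle point of step 1 and a C8-C9 bond order of 0.37. The two bonds that change their order show a C6-C8 bond order of 1.32 and a C6-N1 bond order of 1.41.

Now I need energies.

At B3LYP-D3/TZVP in the gas phase, all energies are electronic energies, without zero-point or thermal corrections; a barrier counts from the molecule before its step, optimised on its own. From the RGD1 data set come the energies, at B3LYP-D3/TZVP; from us the bond orders and charges, at B3LYP-D3(BJ)/def2-SVP on its geometries; the set tied each saddle point to its reaction by a trained classifier and reports no path followed from any of them at a DFT level. The data set lists step 1 in the opposite direction: there the side told here as the reactant is listed as the product, and the barrier told here is counted from the data set's own energies of the saddle point and of that side.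

How high is the climb? The calculation gives a barrier of 46.7 kcal/mol for step 1. Next to it stands a reaction energy of -11.3 kcal/mol for step 1.

On to the second step. Its reactant is `C=[C:8]([CH:9]=O)/[C:6](C)=[N:1]/N`. In step 2 C6-C9 and C8-N1 form and C8-C9 breaks. In the reactant C9 is bonded to C8; in the product C9 is bonded to C6. C8 in turn is bonded to N1 in the product. That product is `C=C1N(N)C1(C)C=O`, with labels `C=[C:8]1[N:1](N)[C:6]1(C)[CH:9]=O`. I read the drawing again. C6-N1 drops to a single bond. A ring has closed. It is three-membered. Its members are C8, N1 and C6. C8 keeps its double bond to the methylene carbon, which now stands outside the ring. N1 keeps its amino nitrogen. C6 has four neighbours and no hydrogen: the methyl carbon, C9, C8 and N1.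

At the saddle point the reacting atoms C6, C9, C8 and N1 form a ring of four atoms. How far has each of the three changing bonds come? In lengths, the structure shows lengths of 1.56 Å for C6-C9 and 2.44 Å for C8-N1 and 1.81 Å for C8-C9 at the saddle point of step 2. In bond orders, it has a C6-C9 bond order of 0.80, a C8-N1 bond order of 0.15 and a C8-C9 bond order of 0.54. Beside them stands a C6-N1 bond order of 1.41.

And the energies? The climb comes out as a barrier of 88.2 kcal/mol for step 2. The computed change between the two sides is a reaction energy of 33.3 kcal/mol for step 2. In the other direction I read a reverse barrier of 54.9 kcal/mol for step 2.

The last structure is reached. Now the profile as a whole.

This chain is our joining of separate entries of the data set: one entry's product is the next entry's reactant, and its energies in the two entries agree within 0.05 kcal/mol. Whether a molecule would take this road is not something that the numbers say.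

I stand on the product of the first step and ask what lies on either side of it. I note the product of step 1 lying 11.3 kcal/mol below the starting molecule. From the product of step 1 it is 58.0 kcal/mol back over step 1's saddle point and 88.2 kcal/mol on over step 2's: the way back is the lower one. The largest barrier, 88.2 kcal/mol, is step 2's, and no rise to a later saddle point is larger: judged by electronic energy, step 2 is the slowest step of this chain.

Next come the heights: the top of the profile and where this road stops. Step 2's barrier, 88.2 kcal/mol, is counted from the product of step 1, which lies 11.3 kcal/mol below the starting molecule: so the saddle point of step 2 lies 76.9 kcal/mol above the starting molecule. No point of this chain lies higher than the saddle point of step 2, 76.9 kcal/mol above the starting molecule. And for the last structure: the end of this chain lies 22.0 kcal/mol above the starting molecule.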